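We start from the bonds that `COC(OC)[S@@:8](=[O:7])[S:9][CH3:2]>>COC(OC)[S:8][OH:7].[S:9]=[CH2:2]` asks of us: H2-O7 has to form, H2-C2 has to break and S9-S8 has to break. As drawn, from left to right, this step is a syn elimination of a thiosulfinate over five centres, giving a thiocarbonyl compound and a sulfenic acid.

Let us read the left side of the board atom by atom. S8 is a sulfur with a double bond to O7, a single bond to S9 and a single bond to a carbon that bears two methoxy groups. S9 links S8 to C2, and C2 is a methyl carbon with H2 as one of its three hydrogens. On the right side we have two molecules. In `COC(OC)[S:8][OH:7]`, O7 carries the former H2 and stays attached to S8, and S8 keeps the carbon with its two methoxy groups. In `[S:9]=[CH2:2]`, S9 and C2 stand as a pair of their own. As drawn, C2-S9 rises to a double bond and S8-O7 drops to a single bond. So H2 has to travel from C2 to O7, and S8 has to part from S9. At the transition state the reacting atoms H2, C2, S9, S8 and O7 form a ring of five atoms.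

Now we want to walk along the path, so we fix our terms on the board. Unless something else is named, an energy here is an electronic energy at B3LYP-D3(BJ)/def2-SVP in the gas phase and a barrier is counted from the minimum at the reactant end of the path. By bond order is meant the Wiberg bond order in the IAO basis, by charge the IAO charge.

We take the stretch of the path in which the bonds change as our road. Where does the transition state lie? The transition state lies at 53% of the stretch of the path in which the bonds change. How far have the bonds come there, going by their bond orders? The three forming and breaking bonds have made 57% of their change in bond order at the transition state, on average: by that measure (under 40% early, over 60% late) it is central; where it lies on the way, in per cent of the stretch, is another measure.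

Let us put H2-O7, H2-C2 and S9-S8 on the board at that point. In the calculation, the point at 53% of the stretch of the path in which the bonds change has an electronic energy at B3LYP-D3(BJ)/def2-SVP in the gas phase of 17.1 kcal/mol above the minimum at the reactant end of the path, with 1.19 Å for H2-O7 (bond order 0.48), 1.41 Å for H2-C2 (0.40), 2.58 Å for S9-S8 (0.42). How high is this saddle point over where we began? The calculation gives a 17.1 kcal/mol barrier in electronic energy above the minimum at the reactant end of the path at B3LYP-D3(BJ)/def2-SVP in the gas phase. Next to that number we write a 28.3 kcal/mol barrier in electronic energy above the minimum at the reactant end of the path at ωB97M-V/def2-TZVP//B3LYP-D3(BJ)/def2-SVP in the gas phase.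

Now the two bonds to H2. Do H2-C2 and H2-O7 change together, or one after the other? Along the path H2-C2 and H2-O7 change together. And at the saddle point itself, which of the two has come further? At the transition state, H2-C2 and H2-O7 are about equally far along. What about S9-S8: where does it reach the middle of its change? S9-S8 reaches half of its change at 52% of the stretch of the path in which the bonds change. Along the path the bonds change in one stage.

Then, past the saddle point, we put H2-O7, H2-C2 and S9-S8 on the board once more. Along the computed path, the point at 99% of the stretch of the path in which the bonds change has an electronic energy at B3LYP-D3(BJ)/def2-SVP in the gas phase of 12.2 kcal/mol above the minimum at the reactant end of the path, with 1.00 Å for H2-O7 (bond order 0.78), 1.95 Å for H2-C2 (0.08), 2.84 Å for S9-S8 (0.18). For the step as a whole, the calculation finds a reaction energy of 11.7 kcal/mol in electronic energy between the minima at the two ends of the path at B3LYP-D3(BJ)/def2-SVP in the gas phase. A basis as small as def2-SVP describes oxidised sulfur poorly. On the same geometries the more reliable ωB97M-V/def2-TZVP gives this step a reaction energy of +20.7 kcal/mol.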